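`C[CH:6]([C:7](=O)[C:2]#N)[C:5](=O)O`

Notes to self on the cyano shuffle. C6 carries a methyl group and one hydrogen, and it is bonded to two carbonyl carbons: the ketone carbon C7 and the carboxyl carbon C5. C7 has its oxygen and, through C2, the cyano group. C5 has a carbonyl oxygen and a hydroxyl group. Written out, the step is `C[CH:6]([C:7](=O)[C:2]#N)[C:5](=O)O>>C[CH:6]=[C:7]=O.N#[C:2][C:5](=O)O`.

Read the two sides against each other. C5-C2 forms, while C6-C5 and C7-C2 break, and C6-C7 rises to a double bond. That is one bond made and two lost, and the reacting atoms C6, C7, C2 and C5 make a ring of four atoms at the transition state. The methyl group stays on C6 and the oxygen stays on C7, so one product is a ketene built on C6 and C7. The other product is an acid in which the cyano group is attached to C5.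

What would one expect from these structures alone? The forecaster reasoned that no proton would move and that only carbon-carbon bonds would be traded around the ring, so the step should be costly. It thought the electrons would have to reorganise through a four-membered arrangement, which should carry a penalty. The forecaster assumed the cyano group would be the mobile part of the molecule. A cyanide-like carbon should be able to leave an acyl carbon with its bonding pair and attach to another carbonyl carbon, and C5 was thought to be such an acceptor. The forecaster expected the cyano transfer to come first, with C7-C2 stretching and C5-C2 shortening until C2 would be bridged between C7 and C5. Only once that bridge stood should C6-C5 give way. The forecaster concluded that the path would run in two stages through a single saddle. The transition state should be late, since the heavy atoms should have reorganised before the last bond would break.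

From here on the calculation speaks. What follows is electronic energy at B3LYP-D3(BJ)/def2-SVP in the gas phase wherever nothing else is named, with each barrier counted from the minimum at the reactant end of the path. One more convention for the bonds: by bond order is meant the Wiberg bond order in the IAO basis, by charge the IAO charge.

Where on the path does the saddle lie? The transition state lies at 51% of the stretch of the path in which the bonds change. What to look at in the molecule at that spot: the two distances from C2, to C5 and to C7, plus C6-C5. 51% into the stretch of the path in which the bonds change, the electronic energy at B3LYP-D3(BJ)/def2-SVP in the gas phase stands at 71.9 kcal/mol above the minimum at the reactant end of the path; C5-C2 is 1.89 Å long (bond order 0.51), C6-C5 is 1.61 Å long (0.77), C7-C2 is 2.40 Å long (0.11).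

How high is that climb in energy? The calculation gives a 71.9 kcal/mol barrier in electronic energy above the minimum at the reactant end of the path at B3LYP-D3(BJ)/def2-SVP in the gas phase. Beside it stands a 68.7 kcal/mol barrier in electronic energy above the minimum at the reactant end of the path at ωB97M-V/def2-TZVP//B3LYP-D3(BJ)/def2-SVP in the gas phase. The blind forecast of 47.0 kcal/mol for the barrier in electronic energy above the minimum at the reactant end of the path at B3LYP-D3(BJ)/def2-SVP in the gas phase lies 24.9 kcal/mol under the calculated value.

Now the place of the saddle. The blind forecast that the transition state would be late does not hold: judged by how far the bond changes have come, the transition state is central.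

Next on my list: in what sequence do the three bonds move? Take the midpoint of each bond's change and line them up. C7-C2 reaches half of its change at 28% of the stretch of the path in which the bonds change. C5-C2 reaches half of its change at 50% of that stretch, and C6-C5 reaches half of its change at 76% of that stretch. Read as a sequence, along the path C5-C2 lags behind C7-C2, and along the path C5-C2 changes before C6-C5. As for C6-C5 against C7-C2, the blind forecast that C7-C2 would change before C6-C5 along the path holds: along the path C6-C5 lags behind C7-C2. The forecast that the path would run in two stages does not hold: along the path the bonds change in one stage.

Then on along the path, to see what is left of C6-C5 and what C5-C2 looks like. 99% into the stretch of the path in which the bonds change, the electronic energy at B3LYP-D3(BJ)/def2-SVP in the gas phase stands at 42.3 kcal/mol above the minimum at the reactant end of the path; C5-C2 is 1.48 Å long (bond order 0.96), C6-C5 is 2.26 Å long (0.15), C7-C2 is 2.81 Å long (0.01). At 99% of that stretch the path is not yet at its end: the energy there lies 15.6 kcal/mol above the minimum at the product end of the path. The calculation ends on a reaction energy of 26.7 kcal/mol in electronic energy between the minima at the two ends of the path at B3LYP-D3(BJ)/def2-SVP in the gas phase.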